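Let me look at what is drawn: `[C@@H](c1ccc(cc1)F)(N1CCC(C)CC1)c1cc[c:6]([CH:1]CCC)cc1-c1ccc(C(F)(F)F)cc1.N#C[CH:9]=[CH2:7]>>C([C@H:1]([CH2:7][CH:9]C#N)[c:6]1cc(c([C@@H](N2CCC(CC2)C)c2ccc(F)cc2)cc1)-c1ccc(cc1)C(F)(F)F)CC`.

The forecaster thought at once of a radical on C1 that would attack C7. Now I read the drawing for myself. C1 carries the propyl chain and is joined to the ring carbon C6. C7 is the methylene end of the acrylonitrile, and C9 carries the cyano group. One bond forms, C1-C7. C7-C9 turns into a single bond. In the product the radical centre is drawn on C9.

Back to the forecaster. It reasoned that a new sigma bond in place of a pi bond would make the step clearly exothermic. The forecaster reasoned that the spin would have to be pulled out of the ring as C1 pyramidalised. It thought this loss of delocalisation would be the main source of the barrier. The forecaster judged the radical moderately nucleophilic. It expected polar charge transfer to the electron-poor alkene to lower the barrier somewhat. It assumed that the propyl chain would add modest hindrance at C1. The forecaster thought the aminobenzyl group and the biaryl unit would be too remote to act directly. It reasoned that the cost of bringing the partners together would largely drop out of the barrier. Soft modes of the pair should stiffen at the saddle point, and that stiffening should add an entropic penalty to the electronic barrier. The forecaster concluded with one figure for the barrier. It expected a stabilised radical to give a slightly tighter transition state than a reactive alkyl radical would. The forecaster inferred one value for C1-C7 from that.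

Enough. I turn to the calculation.

The drawing shows an addition of a carbon radical to an alkene bearing an acceptor group.

The coordinates and energies are those of a neural network potential, OrbMol v2.

For the numbers, the zero is the partners' complex, in gas-phase free energy (298 K, 1 atm, low modes treated after Grimme).

I want the height of the step now. The calculation puts it at a barrier of 12.1 kcal/mol. The blind forecast of 11.0 kcal/mol for the barrier was 1.1 kcal/mol too low. Just one starting conformer and arrangement of the partners was followed.

Beside that stands a reaction energy of -11.9 kcal/mol between the two end minima.

I commit to the geometry now, one bond at a time. My next stop is the drawn double bond of the acrylonitrile. The optimised structures have a C7-C9 length of 1.33 Å at the reactant end of the path, C7-C9 measuring 1.37 Å at the saddle point and C7-C9 measuring 1.49 Å at the end of the path.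

Then the link between C1 and the ring. The drawing shows it single on both sides. Computed, it comes out as C1-C6 measuring 1.41 Å at the reactant end of the path, C1-C6 measuring 1.45 Å in the transition structure and C1-C6 measuring 1.51 Å at the end of the path.

Now C1-C7, the one new bond. In the product I find a C1-C7 distance of 1.55 Å in the path's last minimum. Against that stands C1-C7 measuring 2.19 Å in the transition structure. The forecast of 2.28 Å for C1-C7 proved 0.09 Å too long. The potential imitates ωB97M-V in def2-TZVPD.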